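Question: for the shift of the hydroperoxy group in `CC(C)=C(C)C(O)OO` that gives `C/C(=C\O)C(C)(C)OO`, how high is the barrier, and how does the number depend on the level at which it is evaluated?

Answer. Read the bonds off the labelled reaction, `C[C:8](C)=[C:3](C)[CH:7](O)[O:2]O>>C[C:8](C)([O:2]O)/[C:3](C)=[CH:7]/O`. C8-O2 forms and C7-O2 breaks. O2 is the oxygen through which the hydroperoxy group is attached to carbon; it leaves C7, the carbon that also bears the hydroxy group, and arrives at C8, the alkene carbon that bears two methyl groups. The carbon atom between them, C3, carries one methyl group and keeps all its neighbours. C3-C8 drops to a single bond, and C7-C3 rises to a double bond. At the saddle point the reacting atoms O2, C7, C3 and C8 form a ring of four atoms.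

What does it cost to pass through this ring, and where does the product lie relative to the reactant? An energy needs its convention stated beforehand: the level is B3LYP-D3(BJ)/def2-SVP in the gas phase and the energies are given in electronic energy, unless something else is named; a barrier is counted from the minimum at the reactant end of the path. For this passage the calculation finds a barrier in electronic energy above the minimum at the reactant end of the path at B3LYP-D3(BJ)/def2-SVP in the gas phase that comes to 45.4 kcal/mol. The two ends of the path are separated by a 3.0 kcal/mol reaction energy in electronic energy between the minima at the two ends of the path at B3LYP-D3(BJ)/def2-SVP in the gas phase.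

What do the other levels give for the same saddle point and the same two minima? The structures stay as they were optimised, and only the energies are evaluated anew. The nearest relative by name comes next, and it yields a barrier in electronic energy above the minimum at the reactant end of the path at B3LYP/def2-SVP//B3LYP-D3(BJ)/def2-SVP in the gas phase that comes to 46.3 kcal/mol, with a 3.8 kcal/mol reaction energy in electronic energy between the minima at the two ends of the path at B3LYP/def2-SVP//B3LYP-D3(BJ)/def2-SVP in the gas phase. As for the shift, going from B3LYP-D3(BJ)/def2-SVP to B3LYP/def2-SVP//B3LYP-D3(BJ)/def2-SVP, in electronic energy in the gas phase, moves the barrier, counted from the minimum at the reactant end of the path, by 0.9 kcal/mol, which counts as about the same.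

Two levels remain, and they share a basis set. One of them returns a barrier in electronic energy above the minimum at the reactant end of the path at M06-2X/def2-TZVP//B3LYP-D3(BJ)/def2-SVP in the gas phase that comes to 55.6 kcal/mol, beside a 3.8 kcal/mol reaction energy in electronic energy between the minima at the two ends of the path at M06-2X/def2-TZVP//B3LYP-D3(BJ)/def2-SVP in the gas phase. In this case, going from B3LYP-D3(BJ)/def2-SVP to M06-2X/def2-TZVP//B3LYP-D3(BJ)/def2-SVP, in electronic energy in the gas phase, raises the barrier, counted from the minimum at the reactant end of the path, by 10.2 kcal/mol.

With the other one the step has a barrier in electronic energy above the minimum at the reactant end of the path at ωB97M-V/def2-TZVP//B3LYP-D3(BJ)/def2-SVP in the gas phase that comes to 51.2 kcal/mol, and the ends of the path are separated by a 3.9 kcal/mol reaction energy in electronic energy between the minima at the two ends of the path at ωB97M-V/def2-TZVP//B3LYP-D3(BJ)/def2-SVP in the gas phase. Here, going from B3LYP-D3(BJ)/def2-SVP to ωB97M-V/def2-TZVP//B3LYP-D3(BJ)/def2-SVP, in electronic energy in the gas phase, raises the barrier, counted from the minimum at the reactant end of the path, by 5.8 kcal/mol.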